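`COC(=O)Oc1cc[c:6]([O:7]/[C:3](C(F)(F)F)=[N:5]/C)cc1>>COC(=O)Oc1cc[c:6]([N:5](C)[C:3](C(F)(F)F)=[O:7])cc1`

`C/[N:5]=[C:3](\C(F)(F)F)[O:7][c:6]1ccc([N+](=O)[O-])cc1>>C[N:5]([C:3](C(F)(F)F)=[O:7])[c:6]1ccc([N+](=O)[O-])cc1`

Read from left to right, both reactions drawn here are of one class: each is a Chapman rearrangement.

The two structures differ in one group on the aryl ring: the methoxycarbonyloxy member carries a methyl carbonate group, bonded to the ring through oxygen, and the nitro member carries a nitro group, bonded to the ring through nitrogen. This group stands para to C6, the ring carbon that bears O7. The two ring carbons next to C6 carry hydrogen, and the changed group lies further off, on the ring carbon across from C6; it stands neither on an atom that gains or loses a bond nor on a neighbour of one.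

The remainder of the drawing is common to both members. Each reactant is an aryl imidate: O7 links C6 to C3, C3 carries a trifluoromethyl group and is double-bonded to N5, and N5 carries a methyl group. In both reactions the C6-N5 bond forms and the C6-O7 bond breaks. O7-C3 rises to a double bond, and C3-N5 drops to a single bond. Each product is a tertiary amide: N5 is bonded to the methyl group, to C6 of the aryl ring and to C3, and C3 is now a carbonyl carbon that bears the trifluoromethyl group. The methyl carbonate group and the nitro group keep all their bonds as drawn.

The two barriers have the same kind of zero: the reactant at its lowest located minimum; both levels use one set of geometries, optimised at B3LYP-D3(BJ)/def2-SVP; all barriers here are electronic energies in the gas phase; two barriers that lie 1.0 kcal/mol or less apart count as too close to call.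

At M06-2X/def2-TZVP the barrier is 48.1 kcal/mol for the methoxycarbonyloxy member and 43.2 kcal/mol for the nitro member: the two lie 4.9 kcal/mol apart, and the nitro member has the lower barrier.

The methoxycarbonyloxy member comes to a barrier of 43.9 kcal/mol at ωB97M-V/def2-TZVP, the nitro member to one of 39.7 kcal/mol; between the two lies a gap of 4.2 kcal/mol, the nitro member being the lower.

The methoxycarbonyloxy member's barrier moves by -4.2 kcal/mol from M06-2X/def2-TZVP to ωB97M-V/def2-TZVP, the nitro member's by -3.5 kcal/mol; with its sign, as the nitro member's barrier less the methoxycarbonyloxy member's, the gap reads -4.9 kcal/mol and then -4.2 kcal/mol: a move of 0.7 kcal/mol.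

Across 178 counted pairs of 132 reactions in this class, a gap moves by 0.3 kcal/mol in the median where a barrier moves by 3.0 kcal/mol (sizes alone), and by 0.5 kcal/mol or less in eight pairs of ten; 97 of the pairs have a gap that is called at M06-2X/def2-TZVP: at ωB97M-V/def2-TZVP the order is kept in 88 of these, turned round in none and too close to call in 9; this pair is among those counted.

For a further pair of this class, the gap at M06-2X/def2-TZVP stands for the gap at ωB97M-V/def2-TZVP, give or take 0.5 kcal/mol in eight cases of ten; the barriers themselves move at least twice as far: 3.0 kcal/mol in the median against 0.3 kcal/mol; how true either level is lies outside these numbers.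

For this pair the gap's move is 0.7 kcal/mol: beyond the 0.5 kcal/mol that covers eight cases of ten; the pair's order holds: the nitro member has the lower barrier at M06-2X/def2-TZVP and at ωB97M-V/def2-TZVP.

How often such an estimate holds was counted on some computed cases of the class; for further cases it may hold less often.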